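Let us start with the bonds that have to be made and broken, and write the step on the board so that we can read them off: `C[C:2](=O)[O:7]/[CH:4]=[CH:9]\[C:6](c1ncco1)=[O:8]>>C[C:2](=O)[O:8]/[C:6](c1ncco1)=[CH:9]\[CH:4]=[O:7]`. O8-C2 forms and O7-C2 breaks. C2 is the carbonyl carbon of the acetyl group, and it keeps its methyl group and its own carbonyl oxygen through the whole step. On the left the acetyl group is attached to O7, which is bonded to C4. On the right it is attached to O8, which is bonded to C6. C6 also bears the five-membered ring with its nitrogen and oxygen, and that ring is drawn alike on both sides.

The drawing asks for more than the move of that group. C4-O7 rises to a double bond and O8-C6 drops to a single bond. C6-C9 rises to a double bond and C9-C4 drops to a single bond. Reading along the chain O7, C4, C9, C6, O8, we see the two double bonds standing in new places. As drawn, from left to right, this step is a 1,5-shift of an acyl group between the two oxygens of an enol ester of a 1,3-dicarbonyl compound.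

We need a level before we can talk about any height. The saddle point and the minima on both sides were optimised at B3LYP-D3(BJ)/def2-SVP, and every other level that we name is a single point on those geometries. Three questions stand open. How far does the barrier shift from the geometry's own level to each of the others? How high is the barrier at each level? And what is the reaction energy at each one? Unless something else is named, an energy here is an electronic energy at B3LYP-D3(BJ)/def2-SVP in the gas phase and a barrier is counted from the reactant at its lowest located minimum.

We take the shifts before the barriers, and we begin with the dispersion term on its own. At B3LYP-D3(BJ)/def2-SVP, in electronic energy, the D3(BJ) dispersion term lowers the barrier, counted from the reactant at its lowest located minimum, by 1.9 kcal/mol. Next we keep the dispersion term and the functional and change the basis set. Set against B3LYP-D3(BJ)/def2-SVP, B3LYP-D3(BJ)/def2-TZVP//B3LYP-D3(BJ)/def2-SVP moves the barrier, counted from the reactant at its lowest located minimum, by 0.7 kcal/mol: the two values count as about the same; both barriers are in electronic energy in the gas phase. Now we return to the basis set of the geometry and put in a different functional. Set against B3LYP-D3(BJ)/def2-SVP, PBE0-D3(BJ)/def2-SVP//B3LYP-D3(BJ)/def2-SVP moves the barrier, counted from the reactant at its lowest located minimum, by 1.0 kcal/mol: the two values count as about the same; both barriers are in electronic energy in the gas phase. Another functional goes on that same basis set. Set against B3LYP-D3(BJ)/def2-SVP, ωB97X-D/def2-SVP//B3LYP-D3(BJ)/def2-SVP raises the barrier, counted from the reactant at its lowest located minimum, by 3.8 kcal/mol; both barriers are in electronic energy in the gas phase. The last level differs from the geometry's own in functional and in basis set alike. Set against B3LYP-D3(BJ)/def2-SVP, M06-2X/def2-TZVP//B3LYP-D3(BJ)/def2-SVP raises the barrier, counted from the reactant at its lowest located minimum, by 5.4 kcal/mol; both barriers are in electronic energy in the gas phase.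

With the shifts on the board, we turn to the barriers themselves, in the same order of levels, and we open with the geometry's own level. Our reference line carries a 14.9 kcal/mol barrier at B3LYP-D3(BJ)/def2-SVP in the gas phase, in electronic energy, above the reactant at its lowest located minimum. Beside it goes the entry with the dispersion term taken away, a 16.8 kcal/mol barrier at B3LYP/def2-SVP//B3LYP-D3(BJ)/def2-SVP in the gas phase, in electronic energy, above the reactant at its lowest located minimum. The change of basis set brings us to a 15.6 kcal/mol barrier at B3LYP-D3(BJ)/def2-TZVP//B3LYP-D3(BJ)/def2-SVP in the gas phase, in electronic energy, above the reactant at its lowest located minimum. The first of the other functionals gives a 15.9 kcal/mol barrier at PBE0-D3(BJ)/def2-SVP//B3LYP-D3(BJ)/def2-SVP in the gas phase, in electronic energy, above the reactant at its lowest located minimum. The second stands at an 18.7 kcal/mol barrier at ωB97X-D/def2-SVP//B3LYP-D3(BJ)/def2-SVP in the gas phase, in electronic energy, above the reactant at its lowest located minimum. For the level that differs in both functional and basis set, the calculation has a 20.3 kcal/mol barrier at M06-2X/def2-TZVP//B3LYP-D3(BJ)/def2-SVP in the gas phase, in electronic energy, above the reactant at its lowest located minimum.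

Now the reaction energies, which connect the two ends of the step, in that same order. We open the column with a reaction energy of 1.8 kcal/mol at B3LYP-D3(BJ)/def2-SVP in the gas phase, in electronic energy, between the reactant and the product, each at its lowest located minimum. Under it we write a reaction energy of 3.2 kcal/mol at B3LYP/def2-SVP//B3LYP-D3(BJ)/def2-SVP in the gas phase, in electronic energy, between the reactant and the product, each at its lowest located minimum. The next line holds a reaction energy of 1.8 kcal/mol at B3LYP-D3(BJ)/def2-TZVP//B3LYP-D3(BJ)/def2-SVP in the gas phase, in electronic energy, between the reactant and the product, each at its lowest located minimum. Then comes a reaction energy of 2.3 kcal/mol at PBE0-D3(BJ)/def2-SVP//B3LYP-D3(BJ)/def2-SVP in the gas phase, in electronic energy, between the reactant and the product, each at its lowest located minimum. After that we have a reaction energy of 2.4 kcal/mol at ωB97X-D/def2-SVP//B3LYP-D3(BJ)/def2-SVP in the gas phase, in electronic energy, between the reactant and the product, each at its lowest located minimum. The column closes with a reaction energy of 2.1 kcal/mol at M06-2X/def2-TZVP//B3LYP-D3(BJ)/def2-SVP in the gas phase, in electronic energy, between the reactant and the product, each at its lowest located minimum.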